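I start with what is drawn. The amino member is `C/[CH:9]=[CH:7]\[CH:1](N)[O:6]O` and the hydrogen member is `C/[CH:9]=[CH:7]\[CH2:1][O:6]O`. In both, C1 holds a hydroperoxy group through O6, and C1 is bonded to C7. C7 is double-bonded to C9, and C9 carries a methyl group. One thing differs. C1 bears an amino group in one member, and in the other that place holds a hydrogen. So the varied group sits directly on an atom that loses a bond.

Now I write out the amino step: `C/[CH:9]=[CH:7]\[CH:1](N)[O:6]O>>C[CH:9]([O:6]O)/[CH:7]=[CH:1]/N`. The hydrogen step is `C/[CH:9]=[CH:7]\[CH2:1][O:6]O>>C[CH:9]([O:6]O)[CH:7]=[CH2:1]`. I list what must change. C9-O6 forms. C1-O6 breaks. C7-C9 drops to a single bond. C1-C7 rises to a double bond. At the transition state, C1, C7, C9 and O6 make a ring of four atoms.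

The forecaster pictured a transition state with a partly separated allyl fragment and peroxyl fragment. The forecaster reasoned that positive or radical character would build up above all on C1. With a hydrogen there, it expected no special stabilization of that deficiency. The forecaster thought the bare cost of stretching the carbon-oxygen bond would set that barrier. It reasoned that the nitrogen lone pair of the amino member would feed into the emptying orbital on C1. It expected the same lone pair to weaken C1-O6 in the reactant too. The forecaster concluded that the amino member would have the clearly lower barrier. It guessed a size for the gap as well.

The level is ωB97M-V/def2-TZVP//B3LYP-D3(BJ)/def2-SVP in the gas phase and the energies are given in electronic energy, unless something else is named; a barrier is counted from the minimum at the reactant end of the path. The blind forecast that the amino member would have the lower barrier holds: the barrier in electronic energy above the minimum at the reactant end of the path at ωB97M-V/def2-TZVP//B3LYP-D3(BJ)/def2-SVP in the gas phase for the amino member, 48.8 kcal/mol, is lower than that for the hydrogen member, 57.4 kcal/mol. On the size of the gap, the blind forecast of 7.0 kcal/mol for the gap by which the amino member would lie below the other, both barriers taken in electronic energy above the minimum at the reactant end of the path at ωB97M-V/def2-TZVP//B3LYP-D3(BJ)/def2-SVP in the gas phase, came out 1.6 kcal/mol too small, which counts as a hit. In the calculation, the barrier in electronic energy above the minimum at the reactant end of the path at ωB97M-V/def2-TZVP//B3LYP-D3(BJ)/def2-SVP in the gas phase of the amino member lies 8.6 kcal/mol below that of the hydrogen member.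

Now each transition state. The group stands on C1. The next bond to ask about is C1-O6. In the optimised structures, C1-O6 at the transition state of the amino member, 2.27 Å, is longer than that bond at the transition state of the hydrogen member, 2.19 Å. How far has that bond come? Bond orders are Wiberg bond orders in the IAO basis, at B3LYP-D3(BJ)/def2-SVP. The calculation finds that the share of its change in bond order that C1-O6 has made at the transition state of the hydrogen member, 59%, is smaller than that at the transition state of the amino member, 70%.

Then the forming bond, C9-O6. The two members are about the same in the C9-O6 distance and the share of its change in bond order that C9-O6 has made, all at the transition state.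

I take the amino member alone and set its two bonds beside each other. C9-O6 at the transition state of the amino member, 2.23 Å, is shorter than C1-O6, 2.27 Å. On progress, at the transition state of the amino member, C9-O6 is less advanced than C1-O6. Now the same two bonds in the hydrogen member. C9-O6 at the transition state of the hydrogen member, 2.24 Å, is longer than C1-O6, 2.19 Å. Here, at the transition state of the hydrogen member, C1-O6 is further along than C9-O6.

Where on the path do both sit? The transition state is central in both members. And where does each step end? The reaction energy in electronic energy between the minima at the two ends of the path at ωB97M-V/def2-TZVP//B3LYP-D3(BJ)/def2-SVP in the gas phase for the amino member, 0.4 kcal/mol, is higher than that for the hydrogen member, -1.9 kcal/mol.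

Does the C1-O6 distance at the transition state go with the barrier? In this pair the lower barrier in electronic energy above the minimum at the reactant end of the path at ωB97M-V/def2-TZVP//B3LYP-D3(BJ)/def2-SVP in the gas phase goes with the longer C1-O6 distance at the transition state.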